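Which groups sit on the reacting atoms of `C1CC1[C:3]([CH:7]=[CH2:5])=[O:1].C1[CH:9]=[CH:2]1>>C1CC1[C:3]1=[CH:7][CH2:5][C@H:9]2C[C@H:2]2[O:1]1`? On the left, `C1CC1[C:3]([CH:7]=[CH2:5])=[O:1]` is a ketone: its carbonyl carbon C3 carries O1, a cyclopropyl group and a vinyl group. The vinyl group consists of C7, with one hydrogen, and the methylene end C5. The second molecule, `C1[CH:9]=[CH:2]1`, is cyclopropene: C9 and C2 share the double bond, each bears one hydrogen, and both are bonded to the methylene carbon of the three-membered ring.

As drawn, from left to right, this step is a hetero-Diels-Alder reaction of a heterodiene with an alkene.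

Which atoms make up each part? The heterodiene is the chain O1, C3, C7, C5, and the alkene is C9-C2.

What stands on the right? The single product `C1CC1[C:3]1=[CH:7][CH2:5][C@H:9]2C[C@H:2]2[O:1]1` has a six-membered ring of O1, C3, C7, C5, C9 and C2. C9 and C2 also belong to a three-membered ring with the methylene carbon, and the cyclopropyl group sits on C3.

Which bonds are new, and which are gone? C5-C9 forms and O1-C2 forms, each joining one molecule to the other. No atom pair is parted outright; three double bonds are gone. C3-O1 drops to a single bond, C5-C7 drops to a single bond, and C9-C2 drops to a single bond. C7-C3 rises to a double bond.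

All energies are electronic energies in the gas phase; each reaction energy is taken between the separate, relaxed molecules of the two sides; both levels are run on one set of geometries, from B3LYP-D3(BJ)/def2-SVP. The reaction energy of this step is -54.5 kcal/mol at B3LYP-D3(BJ)/def2-SVP, -47.3 kcal/mol at B3LYP-D3(BJ)/def2-TZVP; that is a shift of +7.2 kcal/mol. Among the 174 steps counted for this class, the median shift is +7.1 kcal/mol and eight of ten fall between +6.6 kcal/mol and +7.9 kcal/mol; among those counted, this step lies inside that span. As to a further step of the class, add 7.1 kcal/mol to the value at B3LYP-D3(BJ)/def2-SVP, and the result estimates that step's reaction energy at B3LYP-D3(BJ)/def2-TZVP, give or take 0.8 kcal/mol, that span's farthest reach from its median; the margin tells how well the one level can stand in for the other in this class, not how accurate either is. Applied to this step, the rule turns -54.5 kcal/mol into -47.4 kcal/mol (plus 7.1 kcal/mol); the calculation at B3LYP-D3(BJ)/def2-TZVP has -47.3 kcal/mol; the difference, 0.1 kcal/mol, is inside the margin.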